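The groups can be read straight off `CO[C@H:6]1[C:7](=O)[CH:1]=[C:5]1c1ccco1>>CO/[CH:6]=[C:5](\c1ccco1)[CH:1]=[C:7]=O`. C6 carries a methoxy group and a hydrogen. C5, its neighbour, carries the furyl group. C7 is the carbonyl carbon, and C1 bears a single hydrogen. The ring on the left has four atoms.

What has to happen to these atoms? C7-C6 breaks, C5-C6 rises to a double bond, C1-C5 drops to a single bond, and C7-C1 rises to a double bond. The step drawn here, read from left to right, is an electrocyclic ring opening of a cyclobutenone to a vinylketene.

What should the methoxy group do to the barrier? The forecaster reasoned that the methoxy group on C6 would prefer to swing outward as C7-C6 stretches. It mistakenly reasoned that the product drawn would force the inward swing instead, though that product has the methoxy group trans to the ketene arm and so comes from the outward swing. On the forecaster's reading, the supposed inward motion should give up the help of the oxygen donor, and it should push the methoxy oxygen against the ketene arm. The barrier should therefore stand clearly above that of a bare cyclobutenone.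

What should the whole step be worth? The forecaster expected the gain from opening the ring to be largely cancelled by the cost of the ketene. It expected a slightly downhill step.

How high is the climb? The level is ωB97M-V/def2-TZVP//B3LYP-D3(BJ)/def2-SVP in the gas phase and the energies are given in electronic energy, unless something else is named; a barrier is counted from the reactant at its lowest located minimum. For the saddle point the calculation gives a barrier in electronic energy above the reactant at its lowest located minimum at ωB97M-V/def2-TZVP//B3LYP-D3(BJ)/def2-SVP in the gas phase that comes to 25.7 kcal/mol. The blind forecast of 32.0 kcal/mol for the barrier in electronic energy above the reactant at its lowest located minimum at ωB97M-V/def2-TZVP//B3LYP-D3(BJ)/def2-SVP in the gas phase came out 6.3 kcal/mol too high.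

Does that number depend on the kind of energy? Zero-point energy is the vibrational energy that a molecule keeps even at absolute zero. Counting it brings a barrier in electronic energy with zero-point energy above the reactant at its lowest located minimum at ωB97M-V/def2-TZVP//B3LYP-D3(BJ)/def2-SVP in the gas phase that comes to 23.9 kcal/mol. Enthalpy comes with a barrier in enthalpy above the reactant at its lowest located minimum at ωB97M-V/def2-TZVP//B3LYP-D3(BJ)/def2-SVP in the gas phase that comes to 24.0 kcal/mol. The next kind shows a barrier in free energy (harmonic, 1 atm) above the reactant at its lowest located minimum at ωB97M-V/def2-TZVP//B3LYP-D3(BJ)/def2-SVP in the gas phase that comes to 23.7 kcal/mol. The treatment of low modes brings a barrier in free energy (low modes after Grimme, 1 atm) above the reactant at its lowest located minimum at ωB97M-V/def2-TZVP//B3LYP-D3(BJ)/def2-SVP in the gas phase that comes to 23.8 kcal/mol. The change of standard state leaves a barrier in free energy (harmonic, 1 M) above the reactant at its lowest located minimum at ωB97M-V/def2-TZVP//B3LYP-D3(BJ)/def2-SVP in the gas phase that comes to 23.7 kcal/mol and a barrier in free energy (low modes after Grimme, 1 M) above the reactant at its lowest located minimum at ωB97M-V/def2-TZVP//B3LYP-D3(BJ)/def2-SVP in the gas phase that comes to 23.8 kcal/mol.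

What do other levels make of the same geometries? With the saddle point and the minima on both sides kept as optimised at B3LYP-D3(BJ)/def2-SVP, the barrier in electronic energy above the reactant at its lowest located minimum in the gas phase comes to 21.7 kcal/mol at B3LYP-D3(BJ)/def2-SVP, 20.8 kcal/mol at B3LYP-D3(BJ)/def2-TZVP, 24.3 kcal/mol at PBE0-D3(BJ)/def2-SVP, 26.7 kcal/mol at ωB97X-D/def2-SVP and 25.7 kcal/mol at ωB97M-V/def2-TZVP. On the basis set, going from B3LYP-D3(BJ)/def2-SVP to B3LYP-D3(BJ)/def2-TZVP//B3LYP-D3(BJ)/def2-SVP, in electronic energy in the gas phase, moves the barrier, counted from the reactant at its lowest located minimum, by 0.8 kcal/mol, which counts as about the same. Among the functionals, going from B3LYP-D3(BJ)/def2-SVP to PBE0-D3(BJ)/def2-SVP//B3LYP-D3(BJ)/def2-SVP, in electronic energy in the gas phase, raises the barrier, counted from the reactant at its lowest located minimum, by 2.6 kcal/mol. In the last comparison, going from B3LYP-D3(BJ)/def2-SVP to ωB97X-D/def2-SVP//B3LYP-D3(BJ)/def2-SVP, in electronic energy in the gas phase, raises the barrier, counted from the reactant at its lowest located minimum, by 5.1 kcal/mol.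

Two continuum solvents remain, each treated by two models. For the first solvent, going from the gas phase to a conductor-like polarizable continuum model of toluene at B3LYP-D3(BJ)/def2-SVP, in electronic energy, moves the barrier, counted from the reactant at its lowest located minimum, by 0.6 kcal/mol, which counts as about the same, and going from the gas phase to the SMD (solvation model based on density) continuum model of toluene at B3LYP-D3(BJ)/def2-SVP, in electronic energy, raises the barrier, counted from the reactant at its lowest located minimum, by 1.1 kcal/mol. For the second, going from the gas phase to a conductor-like polarizable continuum model of acetonitrile at B3LYP-D3(BJ)/def2-SVP, in electronic energy, raises the barrier, counted from the reactant at its lowest located minimum, by 1.1 kcal/mol, and going from the gas phase to the SMD (solvation model based on density) continuum model of acetonitrile at B3LYP-D3(BJ)/def2-SVP, in electronic energy, raises the barrier, counted from the reactant at its lowest located minimum, by 1.4 kcal/mol.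

Where does the step lead? The path shows a -1.1 kcal/mol reaction energy in electronic energy between the minima at the two ends of the path at B3LYP-D3(BJ)/def2-SVP in the gas phase. It also shows a 1.1 kcal/mol reaction energy in electronic energy between the minima at the two ends of the path at ωB97M-V/def2-TZVP//B3LYP-D3(BJ)/def2-SVP in the gas phase. The two sides have a 1.1 kcal/mol reaction energy in electronic energy between the separate, relaxed molecules of the two sides at ωB97M-V/def2-TZVP//B3LYP-D3(BJ)/def2-SVP in the gas phase. The blind forecast of -3.0 kcal/mol for the reaction energy in electronic energy between the separate, relaxed molecules of the two sides at ωB97M-V/def2-TZVP//B3LYP-D3(BJ)/def2-SVP in the gas phase came out 4.1 kcal/mol too low.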